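Let us put the reactant `C/[C:7](O)=[N:6]/[C:8](N)(N)[NH2:4]` on the board and see what sits on the reacting atoms. C8 is a tetrahedral carbon with four nitrogens on it: the amino nitrogen N4, two further amino groups, and the imine nitrogen N6. N6 is doubly bonded to C7, and C7 bears a methyl group and a hydroxyl group. Beside it we draw the product `C[C:7](O)([N:6]=[C:8](N)N)[NH2:4]`. There N4 sits on C7, which has four single bonds, and the double bond stands between N6 and C8.

Which bonds differ between the two drawings? C8-N4 breaks and C7-N4 forms. C7-N6 drops to a single bond, and C8-N6 rises to a double bond. The amino group changes carbons while N6 keeps both neighbours, so the reacting atoms C7, N6, C8 and N4 close a ring of four at the saddle point. Nothing else in the molecule changes its bonding.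

What would one expect from the structures alone? The forecaster reasoned that a ring of four at the saddle point should be costly to reach. It reasoned that the lone pair of N4 would have to bend over a short distance to find C7. The forecaster thought that the two remaining amino groups on C8 would spread out the positive character arising there as N4 leaves. The forecaster argued that this help should make the departure from C8 easy, so that the breaking bond would be the more advanced of the two. It reasoned that both contacts to N4 should then be stretched well beyond ordinary single bonds, and that the forming one would be the longer. The forecaster judged that the cost of the ring and the help from the amino groups would offset each other in part, and it guessed its barrier from that balance.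

Now the picture at the saddle point. The calculation gives C8-N4 at 1.62 Å and C7-N4 at 1.75 Å at the transition state. On the breaking bond: the forecast of 1.95 Å for C8-N4 was 0.33 Å too long. On the forming bond: the forecast of 2.05 Å for C7-N4 was 0.30 Å too long.

Lengths alone say nothing about each bond's share of its change, and for that we need a convention: by bond order is meant the Wiberg bond order in the IAO basis, by charge the IAO charge, at B3LYP-D3(BJ)/def2-SVP on the data set's geometries. The calculation gives a C8-N4 bond order of 0.75 at the transition state and a C7-N4 bond order of 0.61. As shares of the change: C8-N4 has made 24% of its change in bond order, and C7-N4 has made 61% of its change in bond order. On the two changing bonds: the blind forecast that C8-N4 would be further along than C7-N4 at the transition state does not hold: C7-N4 is further along than C8-N4 at the transition state. The two bonds to N6 in the ring show a C8-N6 bond order of 1.09 at the transition state and a C7-N6 bond order of 1.20. Where does that place the saddle point between the two sides? On average, the two forming and breaking bonds have made 43% of their change in bond order on average, and the saddle point is central.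

How is the charge spread over the three atoms that exchange the amino group? The calculation gives C8 with a charge of 0.43 e at the transition state, C7 with a charge of 0.46 e and N4 with a charge of -0.41 e.

Only now do we ask how high it all stands, and we fix the convention: what follows is electronic energy at B3LYP-D3/TZVP in the gas phase wherever nothing else is named, with each barrier counted from the reactant as the data set optimised it on its own. The saddle point and the energies, at B3LYP-D3/TZVP, come from the RGD1 data set, which assigned the saddle point to this reaction with a trained classifier and reports no path followed from it at a DFT level; ours, on the data set's geometries, are the bond orders and charges, at B3LYP-D3(BJ)/def2-SVP. The data set lists this step in the opposite direction: the side told here as the reactant is the one that it lists as the product, and the barrier told here is counted from the data set's own energies of the saddle point and of that side.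

For the climb the calculation gives a barrier of 42.7 kcal/mol in electronic energy at B3LYP-D3/TZVP in the gas phase (above the reactant as the data set optimised it on its own). On the barrier: the blind forecast of 32.0 kcal/mol for the barrier in electronic energy at B3LYP-D3/TZVP in the gas phase (above the reactant as the data set optimised it on its own) was 10.7 kcal/mol too low. How do the two sides compare? The calculation gives a -13.9 kcal/mol reaction energy in electronic energy at B3LYP-D3/TZVP in the gas phase (between the molecules of the two sides, each as the data set optimised it on its own). For the way back, with the amino group returning from C7 to C8, it gives a reverse barrier of 56.6 kcal/mol in electronic energy at B3LYP-D3/TZVP in the gas phase (above the product as the data set optimised it on its own).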